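Picture somebody who has the two drawn molecules, the product and the list of bonds that change, and nothing else. That is what the forecaster could see. What could it not see? Any energy, any length, any bond order from the calculation. Keep that in mind while you follow its reasoning.

Start with the structures yourself. Partner A is `[O-:7][N+:5]#[C:2]Br`, which bears C2, N5 and O7, and partner B is `C=CC(=O)[CH:1]=[CH2:3]`, which bears C1 and C3. In partner A the bromine sits on C2, C2 is drawn with a triple bond to N5, and N5 carries O7. In partner B a ketone carbonyl stands between two vinyl groups, and only one of them, C1 and C3, takes part. C1 is the carbon next to the carbonyl, C3 is the methylene end. The whole change reads `Br[C:2]#[N+:5][O-:7].C=CC(=O)[CH:1]=[CH2:3]>>C=CC(=O)[C@@H:1]1[C:2](Br)=[N:5][O:7][CH2:3]1`. Which bonds are new? C2-C1 forms and O7-C3 forms. Along with that, C2-N5 drops to a double bond and C1-C3 drops to a single bond. The product `C=CC(=O)[C@H:1]1[CH2:3][O:7][N:5]=[C:2]1Br` holds a ring of five atoms, made of C1, C2, N5, O7 and C3.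

Now the forecast. The forecaster reasoned that both new bonds would close in a single transition state. It mistook the carbon end of partner A for the nucleophilic one, which in a nitrile oxide like this is the oxygen, and it thought that the vinyl group next to the ketone would take up electrons. On that basis it argued that C3 should be the better place for C2 to attack, so that joining C2 to C1 would be the less natural orientation. The forecaster concluded that the barrier should therefore come out above that of the other orientation, while additions of this kind would generally cost little. On the geometry, the forecaster expected the carbon-carbon bond to carry the stronger orbital interaction and to be the more advanced of the two. In line with its mistaken premise, it expected the oxygen end to be the weaker partner, so that the oxygen-carbon contact would be the longer one. The forecaster judged that both distances would still be long against the finished bonds, so that the transition state should lie early.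

What does the calculation put in place of these guesses? Take the geometry before any energy. At the saddle point the reacting atoms form a ring of five atoms, with partner B in its s-cis arrangement. The optimised structure has C2-C1 measuring 2.32 Å at the transition state. For this carbon-carbon contact, the forecast of 2.18 Å for C2-C1 was 0.14 Å too short, which counts as a hit. The same bond ends as C2-C1 measuring 1.52 Å at the product end of the path. And the oxygen end? There you find O7-C3 measuring 2.24 Å at the transition state. The forecast of 2.40 Å for O7-C3 was 0.16 Å too long. The guess that the oxygen-carbon contact would be the longer one did not hold. At the end of the path stands O7-C3 measuring 1.45 Å at the product end of the path.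

Lengths of different kinds of bond are awkward to set side by side, and bond orders help you here. A word on what they mean: the bond orders are of Wiberg's kind, in the IAO basis and the charges are IAO charges, at B3LYP-D3(BJ)/def2-SVP. By that count, the bond order of C2-C1 at the transition state, 0.23, and that of O7-C3, 0.25, are about the same. As to the sequence, along the path O7-C3 and C2-C1 change together, and the path has a single stage. The bonds already present have moved as well: the saddle point shows C2-N5 with a bond order of 2.09 at the transition state and C1-C3 with a bond order of 1.61. How far have the new bonds come? In the calculation the two forming bonds have made 25% of their change in bond order on average. On the place of the saddle point along the path, the blind forecast that the transition state would be early holds: this is an early transition state.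

Now you need energies, and a convention for them: unless something else is named, an energy here is an electronic energy at ωB97M-V/def2-TZVP on geometries from B3LYP-D3(BJ)/def2-SVP in the gas phase, and a barrier is counted from the separated molecules. What does it cost to bring each partner into shape? Here the electronic distortion energy of partner A at B3LYP-D3(BJ)/def2-SVP in the gas phase, 14.8 kcal/mol, is larger than that of partner B, 2.8 kcal/mol. The full bookkeeping is that the 14.8 kcal/mol of electronic energy to distort partner A, the 2.8 kcal/mol of electronic energy to distort partner B and the electronic interaction energy of -13.8 kcal/mol between them add up to the barrier of 3.8 kcal/mol in electronic energy above the separated molecules at B3LYP-D3(BJ)/def2-SVP in the gas phase. Across the functionals tried, with the saddle point and the minima on both sides kept as optimised at B3LYP-D3(BJ)/def2-SVP, the barrier in electronic energy above the separated molecules in the gas phase comes to 3.8 kcal/mol at B3LYP-D3(BJ)/def2-SVP, 1.3 kcal/mol at B3LYP-D3(BJ)/6-31G(d), 7.5 kcal/mol at M06-2X/6-31G(d), 4.4 kcal/mol at PBE0-D3(BJ)/def2-SVP and 8.4 kcal/mol at ωB97M-V/def2-TZVP. The product side lies at a reaction energy of -54.5 kcal/mol in electronic energy between the separate, relaxed molecules of the two sides at ωB97M-V/def2-TZVP//B3LYP-D3(BJ)/def2-SVP in the gas phase. One number remains, and the computed value for it is a barrier of 8.4 kcal/mol in electronic energy above the separated molecules at ωB97M-V/def2-TZVP//B3LYP-D3(BJ)/def2-SVP in the gas phase. The blind forecast of 13.5 kcal/mol for the barrier in electronic energy above the separated molecules at ωB97M-V/def2-TZVP//B3LYP-D3(BJ)/def2-SVP in the gas phase was 5.1 kcal/mol too high.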